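On seeing `O=[C:5]([CH2:3]O)[CH2:1][CH2:7][OH:9]` next to its three products, `C=C=O`, `CO` and `C=O`, the forecaster pictured a single cyclic fragmentation in which a hydrogen is handed round a six-membered ring.

The drawn structures show what has to change. The reacting atoms are H9, O9, C7, C1, C5 and C3, and they make up a ring of six. In the reactant H9 sits on the hydroxyl oxygen O9, which is bonded to C7. C7 is bonded to the methylene carbon C1, C1 to the carbonyl carbon C5, and C5 to the hydroxymethyl carbon C3. O9-H9 breaks and C3-H9 forms. C7-C1 breaks, and C5-C3 breaks. O9-C7 rises to a double bond, and C1-C5 rises to a double bond.

The forecaster reasoned that the carbonyl group at C5 should help the cleavage of C5-C3, in the mistaken belief that the growing double bond to C1 would be stabilised by a neighbouring carbonyl (C5 is itself the carbonyl carbon, so the two double bonds end up cumulated, not conjugated). It therefore expected C5-C3 to be the less stretched of the two carbon-carbon bonds at the transition state. C7-C1 was expected to be the more stretched one, since the forecaster thought that the release of the fragment holding O9 would carry more of the change. On the position of the transition state, the guess that counts was a central one. For the barrier, the forecaster argued that two carbon-carbon single bonds would have to be stretched at once, and it thought that the hydrogen would be handed between an oxygen and a carbon that are poorly aligned. It also judged one of the products to be costly to make. Weighing these points, the forecaster expected a barrier of the size it thought typical of cyclic fragmentations of saturated chains.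

The energies at ωB97X-D3/def2-TZVP are electronic energies in the gas phase, each side as the set optimised it, the molecules of a side together as one complex: the energies and the saddle point come from the data set of Grambow, Pattanaik and Green, which checked that the motion of the imaginary mode fits the bonds that change and reports no path followed down from the saddle point. Ours, at B3LYP-D3(BJ)/def2-SVP on the set's geometries, are the bond orders (Wiberg, IAO basis), the IAO charges and any energy named at that level.

For the geometry of the ring at the saddle point, the calculation gives C3-H9 at 1.23 Å and O9-H9 at 1.47 Å and C7-C1 at 1.72 Å and C5-C3 at 2.21 Å at the transition state. These lengths can be set beside the reactant, where the calculation gives a C7-C1 distance of 1.52 Å in the reactant and a C5-C3 distance of 1.51 Å. On the two carbon-carbon bonds: C7-C1 at the transition state, 1.72 Å, is shorter than C5-C3, 2.21 Å. The guess that C5-C3 would be the less stretched of the two does not hold. The bond orders tell how much of each bond is present there: the bond order of C5-C3 at the transition state, 0.25, is smaller than that of C7-C1, 0.69. On how far each carbon-carbon bond has come: C5-C3 has made 75% of its change in bond order at the transition state, and C7-C1 has made 31% of its change in bond order. For the hydrogen: O9-H9 has made 73% of its change in bond order, and C3-H9 has made 63% of its change in bond order. Across the ring, on average the four forming and breaking bonds stand at 60% of their change in bond order. The saddle point has a single imaginary frequency of 1059i cm-1.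

Now the energies. The calculation gives a barrier of 94.8 kcal/mol above the reactant. For the step as a whole it gives a 41.3 kcal/mol reaction energy. For the way back it gives a reverse barrier above the products' complex that comes to 53.4 kcal/mol.

That leaves the verdicts, item by item. On the bond next to the carbonyl group: the blind forecast of 2.10 Å for C5-C3 at the transition state is 0.11 Å shorter than the calculated value and counts as a hit. On the other carbon-carbon bond: the forecast of 2.25 Å for C7-C1 is 0.53 Å longer than the calculated value. On where the saddle point lies: the blind forecast that the transition state would be central does not hold: the saddle point is late. On the height of the climb: the blind forecast of 56.0 kcal/mol for the barrier lies 38.8 kcal/mol under the calculated value.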